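Look at what sits around the reacting atoms. The one reactant is carbon monoxide, `[C-:6]#[O+:8]`, with its carbon labelled C6 and its oxygen O8. The other is `C=C[C:5](=O)[N:2](N)O`. Its carbonyl carbon C5 carries a vinyl group on one side and the nitrogen N2 on the other, and N2 in turn bears an amino group and a hydroxy group. The product is `C=C[C:5](=O)[C:6](=[O:8])[N:2](N)O`, a single molecule in which C6 stands between C5 and N2 as a second carbonyl carbon.

Setting the two drawings side by side gives the bookkeeping. N2-C5 breaks. C5-C6 forms, and N2-C6 forms. No metal and no acid appears in the drawing, so C5, C6 and N2 have to do everything among themselves, and at the saddle point they make up a ring of three atoms.

What would one expect from the structures alone? The forecaster reasoned that the lone pair on C6 should reach for C5, and that N2 should give its own lone pair to C6 once that contact begins. It thought that the amino and hydroxy groups on N2 would weaken the amide bond and make it easier to stretch. The forecaster judged donation from nitrogen to be the easiest part of the job, so it expected the new bond from nitrogen to be short at the saddle point, with the old amide bond stretched yet still holding. The forecaster concluded that the forming nitrogen bond should be further along than the breaking one. It also expected a costly climb, since a very stable diatomic would have to be forced into an amide bond in a tight ring with no catalyst to help.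

Now the geometry of the ring. The calculation gives C5-C6 measuring 1.59 Å at the transition state. For the two bonds to nitrogen, N2-C6 at the transition state, 1.84 Å, is longer than N2-C5, 1.71 Å. On the forming one, the blind forecast of 1.60 Å for N2-C6 at the transition state came out 0.24 Å too short. On the breaking one, the forecast of 1.95 Å for N2-C5 came out 0.24 Å too long.

Lengths are one yardstick and bond orders another. A word on terms: by bond order is meant the Wiberg bond order in the IAO basis, by charge the IAO charge, at B3LYP-D3(BJ)/def2-SVP on the data set's geometries. The calculation finds that C5-C6 stands at 85% of its change in bond order at the transition state. For the nitrogen bonds, N2-C6 stands at 38% of its change in bond order, and N2-C5 stands at 49% of its change in bond order. Setting the carbon-carbon bond against the amide bond, at the transition state, C5-C6 is further along than N2-C5. On the two nitrogen bonds against each other: the blind forecast that N2-C6 would be further along than N2-C5 at the transition state has the numbers leaning against it: they put N2-C5 ahead, though not by enough on every measure for a firm call. As for where the saddle point stands between the two sides, this is a central transition state.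

How high is the climb? A convention comes before the energies: unless something else is named, an energy here is an electronic energy at B3LYP-D3/TZVP in the gas phase, and a barrier is counted from the separate reactants, each as the data set optimised it on its own. The energies are the RGD1 data set's own, at B3LYP-D3/TZVP; the set assigned the saddle point to this reaction with a trained classifier and reports no path followed from it at a DFT level; bond orders and charges are ours, at B3LYP-D3(BJ)/def2-SVP on the data set's geometries. The calculation gives a barrier of 53.8 kcal/mol in electronic energy at B3LYP-D3/TZVP in the gas phase (above the separate reactants, each as the data set optimised it on its own). On that figure, the blind forecast of 52.0 kcal/mol for the barrier in electronic energy at B3LYP-D3/TZVP in the gas phase (above the separate reactants, each as the data set optimised it on its own) came out 1.8 kcal/mol too low, which counts as a hit. Comparing the two sides, the calculation gives a reaction energy of 1.5 kcal/mol in electronic energy at B3LYP-D3/TZVP in the gas phase (between the molecules of the two sides, each as the data set optimised it on its own). For the way back, with carbon monoxide leaving the product, it gives a reverse barrier of 52.3 kcal/mol in electronic energy at B3LYP-D3/TZVP in the gas phase (above the product as the data set optimised it on its own).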